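The reactant `O=[c:7]1[o:1][n:9][c:3](-[c:6]2ccc(-c3ccccc3F)nc2)[o:4]1` is built on a five-membered dioxazolone ring of C7, O1, N9, C3 and O4. C7 carries an exocyclic carbonyl oxygen and is bonded to both ring oxygens, O1 and O4. O1 is also bonded to the ring nitrogen N9, and N9 is joined to C3 by a double bond. C3 is bonded to O4 and carries a six-membered heteroaryl ring through C6, a ring carbon two bonds from that ring's nitrogen. An ortho-fluorophenyl group sits on the ring carbon para to C6. No atom bears a formal charge as drawn.

The reaction as drawn is `O=[c:7]1[o:1][n:9][c:3](-[c:6]2ccc(-c3ccccc3F)nc2)[o:4]1>>O=[C:7]=[O:1].Fc1ccccc1-c1cc[c:6]([N:9]=[C:3]=[O:4])cn1`. One molecule gives two: carbon dioxide and an aryl isocyanate. The atoms of the dioxazolone ring divide between them. C7 leaves with its carbonyl oxygen and O1, while N9, C3 and O4 stay with the heteroaryl ring in the isocyanate.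

What has to change at each atom? The ring must open at two places: N9-O1 breaks and C7-O4 breaks. N9 now lacks a partner, and the heteroaryl ring supplies it: C6-N9 forms and C6-C3 breaks, in the same step. The heteroaryl ring thereby changes its point of attachment from C3 to the neighbouring N9. C3, now without C6, finds its missing bond at O4: C3-O4 rises to a double bond. The same bookkeeping holds at the other fragment, where C7 is without O4 and O1 is without N9: O1-C7 rises to a double bond. In the isocyanate, C3 stands between N9 and O4 with a double bond to each, and in carbon dioxide, C7 has a double bond to each oxygen. Every atom ends with the valence it began with, and no formal charge appears on the product side. No bond within the heteroaryl ring or the fluorophenyl ring changes.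

Each number in a solvent rests on single points at the gas-phase geometries, in electronic energy at B3LYP-D3(BJ)/def2-SVP, and is set against the gas phase; the barrier is counted from the minimum at the reactant end of the path; up to 0.5 kcal/mol counts as about the same. For this step the calculation gives a barrier of 41.8 kcal/mol in the gas phase. Acetonitrile lowers the barrier by 0.3 kcal/mol in the conductor-like model and lowers it by 0.5 kcal/mol in SMD: both count as about the same as in the gas phase. Toluene lowers the barrier by 0.2 kcal/mol in the conductor-like model and lowers it by 0.2 kcal/mol in SMD: both count as about the same as in the gas phase. In the conductor-like model the barrier comes out about the same in acetonitrile and in toluene: 0.1 kcal/mol apart. Charges are IAO charges. The labelled atoms are the dioxazolone ring atoms C3, O4, C7, O1 and N9 and the heteroaryl ring carbon C6; at them C6-N9 forms, C6-C3, N9-O1 and C7-O4 break, and C3-O4 and O1-C7 rise to double bonds. Signs aside, the labelled atoms bear 0.35 e more charge at the transition state than at the reactant end of the path. Take 100 steps computed alike whose labelled atoms bear over 0.10 e more charge, signs aside, at the transition state: acetonitrile in the conductor-like model lowers the barrier in 62 of them, leaves it about the same in 21 and raises it in 17; this step is among the 21 with about the same barrier; in SMD acetonitrile leaves this step's barrier about the same.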